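`Clc1ccccc1[C:4]#[N+:6][S-:1].C[C:2]#[C:7]Br`

On the nitrile sulfide, C4 carries an ortho-chlorophenyl group, with the chlorine on the ring carbon next to the one bonded to C4. On the alkyne, C2 carries a methyl group and C7 carries a bromine atom. The reaction as drawn is `Clc1ccccc1[C:4]#[N+:6][S-:1].C[C:2]#[C:7]Br>>C[c:2]1[c:4](-c2ccccc2Cl)[n:6][s:1][c:7]1Br`. The step drawn here, read from left to right, is a 1,3-dipolar cycloaddition of a nitrile sulfide to an alkyne.

The nitrile sulfide, `[S-:1][N+:6]#[C:4]c1ccccc1Cl`, contains a chain of three atoms: C4, N6 and S1. C4 is joined to N6 by a triple bond, N6 has a formal plus charge, and S1 has a formal minus charge. S1 is bonded to N6 alone, and C4 has the aryl ring as its only other partner. The alkyne, `C[C:2]#[C:7]Br`, is a small molecule with a triple bond between C2 and C7. Neither alkyne carbon bears a hydrogen: one end has the methyl group and the other has the bromine atom.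

The two ends of the chain, C4 and S1, are the atoms that bond to the alkyne. As drawn, the aryl-bearing carbon pairs with the methyl-bearing carbon, and the sulfur pairs with the bromine-bearing carbon. C4-C2 forms as a new bond. S1-C7 forms as a new bond. C4-N6 drops to a double bond. C2-C7 drops to a double bond. The chlorine atom and the methyl hydrogens are not among the atoms whose bonds change.

The product, `C[c:2]1[c:4](-c2ccccc2Cl)[n:6][s:1][c:7]1Br`, is a neutral isothiazole with a new five-membered ring of C2, C4, N6, S1 and C7, and it bears the aryl group on C4, the methyl group on C2 and the bromine atom on C7.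

Both barriers are electronic energies in the gas phase, counted from the separated molecules, on geometries from B3LYP-D3(BJ)/def2-SVP. Between M06-2X/def2-TZVP and ωB97M-V/def2-TZVP this step's barrier moves by -2.4 kcal/mol: from 16.2 kcal/mol to 13.8 kcal/mol. In its class, 298 steps computed alike, the same change comes to -1.8 kcal/mol in the median and to between -2.5 kcal/mol and -1.2 kcal/mol in eight of ten: this step lies inside that span. The barrier at M06-2X/def2-TZVP with the class's median added came within 0.7 kcal/mol of the barrier at ωB97M-V/def2-TZVP in eight of ten or more of these steps: allow for as much on a next step of the class. Held against this step: the sum, 14.4 kcal/mol, lies 0.6 kcal/mol from the barrier at ωB97M-V/def2-TZVP, 13.8 kcal/mol: inside the allowance.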